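How high is the barrier for `C[C:10](=[O:2])[C:7](C1CCC1)=[C:5]=[O:1].C[C:8]#[CH:3]>>C[c:10]1[o:2][cH:3][c:8](C)[c:5](=[O:1])[c:7]1C1CCC1`, and what does its transition state look like?

The forecaster reasoned that the ketene carbon C5 should carry a strong partial positive charge between its two cumulated double bonds and be the most electrophilic site of the ketene. It thought the neighbouring acetyl group would make that charge larger. Before we follow this thought any further, let us read the drawing together, slowly, atom by atom.

The step drawn here, read from left to right, is a [4+2] cycloaddition of an alpha-oxoketene with an alkyne to a 4H-pyran-4-one.

Partner A is `C[C:10](=[O:2])[C:7](=[C:5]=[O:1])C1CCC1`, which bears O1, O2, C5, C7 and C10, and partner B is `[CH:3]#[C:8]C`, which bears C3 and C8.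

In partner A, C5 is double-bonded to O1 and to C7. C7 carries the cyclobutyl ring and is joined to C10. C10 carries a methyl group and the carbonyl oxygen O2. In partner B, a triple bond joins C3 and C8. C3 bears a hydrogen and C8 bears a methyl group. The bonds that must form are O2-C3 and C5-C8. The product holds a six-membered ring. Going round that ring you meet O2, C3, C8, C5, C7 and C10. O1 stays on C5 as a carbonyl oxygen, and the cyclobutyl ring stays on C7.

Now back to the forecaster's reasoning. The forecaster expected the triple bond of partner B to supply electron density to C5. It thought the methyl group on C8 would enrich that triple bond slightly. The forecaster concluded that C5-C8 should be well advanced at the transition state. It pictured O2-C3 as a long contact, with the carbonyl oxygen only beginning to reach toward the terminal alkyne carbon.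

For the height of the barrier, the forecaster argued that an unactivated alkyne should give a higher barrier than a corresponding alkene. It reasoned that the electrophilic ketene would pull the barrier down and that the poor alkyne would push it up. It also reasoned that forming a bimolecular transition state would add a free energy cost, and that starting from the complex would remove part of that cost. The forecaster concluded that a well-formed C5-C8 and a barely formed O2-C3 in a moderately exergonic step would put the transition state at a central position.

So what does the calculation say? Take the new carbon-carbon bond to begin with. The optimised saddle point has C5-C8 measuring 2.07 Å at the transition state; the forecast of 2.05 Å for C5-C8 came out 0.02 Å too short, which counts as a hit. Now look at the carbon-oxygen bond. In the same structure we find O2-C3 measuring 2.18 Å. The forecast of 2.55 Å for O2-C3 came out 0.37 Å too long. Follow the path to its other end and the ring shows O2-C3 measuring 1.35 Å at the product end of the path and C5-C8 measuring 1.47 Å.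

We need one definition for the next question: by bond order is meant the Wiberg bond order in the IAO basis, by charge the IAO charge, at B3LYP-D3(BJ)/def2-SVP. The forming bonds stand at an O2-C3 bond order of 0.20 at the transition state and a C5-C8 bond order of 0.34. Look also at the bonds already present in the reactants. The chain of partner A shows an O2-C10 bond order of 1.59 at the transition state, a C10-C7 bond order of 1.22 and a C7-C5 bond order of 1.39. Beside these, the ketene end shows a C5-O1 bond order of 1.92 and the alkyne shows a C3-C8 bond order of 2.45. Put as progress, O2-C3 stands at 18% of its change in bond order, and C5-C8 stands at 32% of its change in bond order. On average the two forming bonds stand at 25% of their change in bond order. The blind forecast that the transition state would be central does not hold: the saddle point is early. Along the path the bonds change in one stage.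

Energies come next, and they need a convention: the level is ωB97M-V/def2-TZVP//B3LYP-D3(BJ)/def2-SVP in the gas phase and the energies are given in free energy (low modes after Grimme, 1 M), unless something else is named; a barrier is counted from the complex of the two partners. Let us take the orbitals of the two partners to start. The gap from the HOMO of partner A to the LUMO of partner B at B3LYP-D3(BJ)/def2-SVP, 7.9 eV, is larger than the gap from the HOMO of partner B to the LUMO of partner A at B3LYP-D3(BJ)/def2-SVP, 5.9 eV. At the saddle point, partner A has taken up 0.16 e of charge at the transition state, and partner B has given up 0.16 e of charge at the transition state.

Now ask what it costs to bring both molecules into that geometry. The electronic distortion energy of partner B at B3LYP-D3(BJ)/def2-SVP in the gas phase, 10.6 kcal/mol, is smaller than that of partner A, 20.5 kcal/mol. Set against that distortion stands an electronic interaction energy of -11.5 kcal/mol between the two distorted partners at the transition state at B3LYP-D3(BJ)/def2-SVP in the gas phase. Over the whole path the calculation records a reaction energy in free energy (low modes after Grimme, 1 M) between the minima at the two ends of the path at ωB97M-V/def2-TZVP//B3LYP-D3(BJ)/def2-SVP in the gas phase that comes to -44.8 kcal/mol.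

That leaves your first question, the climb itself. Next comes a barrier in electronic energy above the separated molecules at B3LYP-D3(BJ)/def2-SVP in the gas phase that comes to 19.7 kcal/mol. The figure you asked about is a barrier in free energy (low modes after Grimme, 1 M) above the complex of the two partners at ωB97M-V/def2-TZVP//B3LYP-D3(BJ)/def2-SVP in the gas phase that comes to 32.5 kcal/mol. The blind forecast of 26.0 kcal/mol for the barrier in free energy (low modes after Grimme, 1 M) above the complex of the two partners at ωB97M-V/def2-TZVP//B3LYP-D3(BJ)/def2-SVP in the gas phase came out 6.5 kcal/mol too low.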